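Bonds first, and I take them straight from the step. `[Au+:1]<-1(<-[P:2](C)(C)C)<-[C:4](#[C:5]1C)c1c(ccc(-c2nnn(-c3ccc(OC)c(c3)OC)c2)c1)[NH2:3]>>[Au:1](<-[P:2](C)(C)C)[C:4]1c2cc(ccc2[NH2+:3][C:5]=1C)-c1cn(nn1)-c1cc(OC)c(cc1)OC`. As the drawing has it, C5-N3 forms while Au1-C5 breaks. In the starting complex Au1 carries trimethylphosphine. Au1 also holds the alkyne C4-C5 side-on, and C5 carries a methyl group. The step is the closure of a five-membered ring by a neighbouring heteroatom on a gold-bound alkyne. I trace the ring. The amino group N3 sits on a benzene ring, on the carbon beside the one that carries C4. The same benzene ring bears a triazole, and that triazole bears a dimethoxyphenyl group. In the end drawing, Au1 holds the phosphine and C4, and N3 bears two hydrogens with C5 as its new neighbour. The whole bears one positive charge, with no counterion. Both energies and geometries rest on a neural network potential, OrbMol v2. Now I ask what the drawing leaves open. How far is N3 from C5 at the top of the path, and how far has Au1 left C5 by then? C5-N3 is 2.33 Å at the saddle point and 1.52 Å in the product form. Au1-C5 passes from 2.32 Å through 2.77 Å in the transition structure to 3.08 Å. Does Au1 slide onto C4? In the reactant form Au1-C4 is 2.29 Å, at the saddle point 2.11 Å, in the product form 2.07 Å. The angle Au1-C4-C5 moves from 76° through 108° at the saddle to 128°. What becomes of the alkyne? C4-C5 goes from 1.23 Å in the reactant form to 1.26 Å at the saddle and to 1.33 Å in the product form. Does the phosphine hold its place on Au1? In the reactant form Au1-P2 is 2.30 Å, at the transition state 2.30 Å, in the product form 2.31 Å. At the transition state the angle P2-Au1-C4 is 173°, in the product form 177°. What does the step cost? OrbMol v2 approximates ωB97M-V/def2-TZVPD; a small network trained at this level on similar steps corrected the electronic energies. Zero-point energy is left out of the electronic energies. Barriers are counted from the first minimum, in gas-phase electronic energy. I write down a 15.6 kcal/mol barrier. A single starting conformer stands behind the barrier. The second minimum sits 5.5 kcal/mol below the first. I also note 21.1 kcal/mol for the reverse step.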